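`Fc1ccccc1[C@@H:1]([CH3:3])[O:8][CH:5]=[O:4]`

What happens to this step's reaction energy between two kinds of energy, and what margin do I keep on a further step?

Begin with the ring of six reacting atoms, H3, C3, C1, O8, C5 and O4, in the reaction `Fc1ccccc1[C@@H:1]([CH3:3])[O:8][CH:5]=[O:4]>>Fc1ccccc1[CH:1]=[CH2:3].[O:8]=[CH:5][OH:4]`. As drawn, from left to right, this step is an ester pyrolysis (syn elimination of an acid from a carboxylic or carbonic ester).

On the left stands one molecule, `[CH3:3][C@@H:1]([O:8][CH:5]=[O:4])c1ccccc1F`, a formate ester: O8 links the formyl carbon C5 to C1, and O4 is the carbonyl oxygen on C5. C1 is a stereocentre as drawn and carries an ortho-fluorophenyl ring. C3 is the methyl carbon on C1, and H3 is one of its three hydrogens. On the right stand two molecules: `C=Cc1ccccc1F`, ortho-fluorostyrene, and `O=CO`, formic acid.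

H3-O4 is new on the product side, and it makes O4 the hydroxyl oxygen of the acid. H3-C3 breaks, taking H3 from the methyl carbon. C1-O8 breaks, and the ester oxygen no longer has a bond to the benzylic carbon. C3-C1 rises to a double bond, which gives the vinyl group of the styrene. O8-C5 rises to a double bond, and C5-O4 drops to a single bond: the ester oxygen on the left is the carbonyl oxygen of the acid on the right. C1 is no stereocentre on the right.

The two reaction energies told here are taken between the separate, relaxed molecules of the two sides, as the product side's energy less the reactant side's; the geometries, the harmonic frequencies and the energies all come from one level, B3LYP-D3(BJ)/def2-SVP in the gas phase; the class is one in which one molecule becomes two. In electronic energy the reaction energy is 19.6 kcal/mol, with zero-point energy 16.9 kcal/mol: this step's correction comes to -2.7 kcal/mol. Every vibration keeps some energy even at absolute zero, its zero-point energy; one molecule ends as two, so some vibrations have turned into free motion, and the product side holds less zero-point energy. Whatever the class, over 8,144 computed steps in which one molecule becomes two, the largest with 24 non-hydrogen atoms, the corrections have their median at -3.8 kcal/mol; -5.0 kcal/mol to -2.4 kcal/mol holds four in five; for any such step of a class not counted here: take 3.8 kcal/mol off its electronic reaction energy; margin 1.4 kcal/mol. For the 226 steps counted in this class alone the correction has a median of -3.0 kcal/mol and spans -3.5 kcal/mol to -2.4 kcal/mol in four cases of five; the step told here stands inside that range. The class's rule gives a further step's reaction energy with zero-point energy as its electronic reaction energy less 3.0 kcal/mol, give or take 0.6 kcal/mol, that range's farthest reach from its median; the margins told here describe the correction's spread, not the reaction energy's accuracy. The coarser rule, worked on this step, gives 15.8 kcal/mol where the calculation has 16.9 kcal/mol: 1.1 kcal/mol apart, inside the coarser rule's margin of 1.4 kcal/mol. With the class's median instead, 19.6 kcal/mol less 3.0 kcal/mol makes 16.6 kcal/mol, 0.3 kcal/mol away from the computed 16.9 kcal/mol, inside the class's margin of 0.6 kcal/mol; here the class's rule comes nearer.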